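`C=C/[CH:2]=[CH:5]\[CH:4]=[CH:6]/[CH2:8]c1ccccc1Cl>>C=C[CH2:2]/[CH:5]=[CH:4]\[CH:6]=[CH:8]\c1ccccc1Cl`

`C=C/[CH:2]=[CH:5]\[CH:4]=[CH:6]/[CH2:8]C1CCC1>>C=C[CH2:2]/[CH:5]=[CH:4]\[CH:6]=[CH:8]\C1CCC1`

The two reactions drawn here belong to one class: read from left to right, each is a [1,5]-sigmatropic hydrogen shift.

Same in both: an open seven-carbon chain with three conjugated double bonds in a row, namely the vinyl end, C5-C2 and C6-C4. The chain ends in the saturated carbon C8, which holds H8, one further hydrogen and the group that varies. Same bond changes in both as well: H8-C8 breaks and H8-C2 forms. Along the chain, C5-C2 drops to a single bond, C4-C5 rises to a double bond, C6-C4 drops to a single bond and C8-C6 rises to a double bond. The vinyl end stays a vinyl group in the drawing.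

The one change is the group on C8. In the 2-chlorophenyl member it is a six-membered benzene ring, joined through one ring carbon, with chlorine on the neighbouring ring carbon. In the cyclobutyl member it is a saturated four-membered carbon ring, also joined through one ring carbon. Either way, the group sits directly on a reacting atom: C8 loses its bond to H8 and ends up doubly bonded to C6.

Both products are open chains again. The saturated carbon C2 now separates the vinyl end from the conjugated pair C4-C5 and C8-C6, and the varied group stands on the C8 end of that pair.

All barriers here come from one level, B3LYP-D3(BJ)/def2-SVP, in the gas phase; the zero of both barriers is the reactant at its lowest located minimum; each structure is optimised at B3LYP-D3(BJ)/def2-SVP, and the harmonic frequencies are computed on it at the same level; which barrier is the lower is said only for gaps over 1.0 kcal/mol; a free energy here means 298.15 K and an ideal gas at 1 atm for every molecule.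

For the 2-chlorophenyl member the barrier in electronic energy is 36.3 kcal/mol, for the cyclobutyl member it is 39.7 kcal/mol; the gap is 3.4 kcal/mol, and the lower barrier is the 2-chlorophenyl member's.

The 2-chlorophenyl member's barrier stands at 34.1 kcal/mol and the cyclobutyl member's at 37.6 kcal/mol in free energy, a gap of 3.5 kcal/mol with the 2-chlorophenyl member as the lower.

The change from electronic energy to free energy moves the 2-chlorophenyl member's barrier by -2.2 kcal/mol and the cyclobutyl member's by -2.1 kcal/mol; the gap, the cyclobutyl member's barrier less the 2-chlorophenyl member's, goes from +3.4 kcal/mol to +3.5 kcal/mol: a move of 0.1 kcal/mol.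

With 243 pairs of 139 reactions of this class counted, the same change of the kind of energy moves a barrier by 1.7 kcal/mol in the median and a pair's gap by 0.3 kcal/mol, sizes without sign; eight of ten gaps move by 0.7 kcal/mol or less; the order that is called in electronic energy, in 113 pairs, stands in free energy in 102, is turned round in none and is too close to call in 11; this pair is among those counted.

Should a further pair of this class come up, the estimate of the gap in free energy is the gap in electronic energy, to within 0.7 kcal/mol in eight cases of ten; against a gap's 0.3 kcal/mol, a barrier's own median move is 1.7 kcal/mol: twice as much or more; how true the harmonic treatment is lies outside these numbers.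

The gap of this pair moves by 0.1 kcal/mol, which lies within the 0.7 kcal/mol that covers eight cases of ten; the pair's order holds: the 2-chlorophenyl member has the lower barrier in electronic energy and in free energy.

How often such an estimate holds was counted on some computed cases of the class; for further cases it may hold less often.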